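A: Take this molecule: `N1(c2cc(C3C(NC(C=3c3c[nH]c4c3cccc4)=O)=O)c(C(F)(F)F)cc2)C[CH2:5][N:3]([C:2](=[O:4])[CH2:1][Cl:6])[CH2:7]C1`

B: Start at the indole end. The indole hangs on an imide ring, the imide ring carries a phenyl ring with a trifluoromethyl group, and that phenyl ring holds a piperazine ring through one nitrogen.

A: What moves at the far nitrogen of that ring?

B: That nitrogen is N3, flanked by C5 and C7 and bonded to the carbonyl carbon C2, which holds O4 and the chloromethyl carbon C1 with Cl6. The moving part is C2-N3. No bond forms or breaks: this is a turn around the carbon-nitrogen bond in a tertiary amide.

A: The drawing makes C5 and C7 equivalent: the two ends differ only in how the rest is folded.

B: A forecaster worked from the drawing, the kind of step and a note on the starting form, with no number in sight. It reasoned that the bond between C2 and N3 held partial double-bond character from the nitrogen lone pair spreading into the carbonyl, and that turning it would break this overlap, leaving the barrier mostly the cost of lost resonance. It took C5 and C7 for equivalent ring methylenes and judged the swap degenerate, with start and end almost equal. It thought that twisting would relieve some strain between the chloromethyl group and the neighbouring methylene, lowering the barrier slightly, while the withdrawing chlorine would raise it a little and the second ring nitrogen would do almost nothing. With nothing around the molecule to stabilise its polar ground state, it placed the barrier somewhat lower, and it pictured the best saddle with a pyramidalised nitrogen whose lone pair pointed away from the carbonyl oxygen. It judged that these effects nearly cancelled, and that at the saddle the axis would stretch toward a single bond between a carbonyl carbon and an amine nitrogen.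

A: What did the calculation use?

B: Both energies and geometries come from OrbMol v2 (a neural network potential).

A: How far up did the path go?

B: Gas-phase electronic energy is meant, measured from the starting minimum. The path climbs to a saddle point 17.7 kcal/mol above the start. The path started from one initial conformer. The guess for the barrier, 16.0 kcal/mol, lay 1.7 kcal/mol too low. The end lies at -0.5 kcal/mol against the start, which counts as level.

A: Where does O4 go?

B: The side of O4 is held by C5 in the first minimum and by C7 in the second minimum. The torsion O4-C2-N3-C7 runs from about -170° in the first minimum to 62° at the saddle and to about 5° in the second minimum. At the transition state the torsion angle O4-C2-N3-C5 comes to -62°; it is about -5° in the first minimum and about 180° in the second minimum. At the transition state both groups on N3 lean toward O4, one on each face of the carbonyl plane.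

A: And the axis itself?

B: In the first minimum C2-N3 is 1.36 Å, at the saddle point 1.44 Å, in the second minimum 1.36 Å. On the axis at the saddle point the forecaster offered 1.45 Å, which is 0.01 Å too long. The sum of the three bond angles at N3 goes from 358° in the first minimum to about 335° in the transition structure and to 360° in the second minimum. At the transition state C2-O4 is 1.20 Å; it is 1.22 Å in the first minimum and 1.22 Å in the second minimum. At the transition state C2-C1 comes to 1.51 Å; it is 1.52 Å in the first minimum and 1.52 Å in the second minimum.

A: What does the chloromethyl arm do?

B: A turn about C2-C1 comes with the motion. At the transition state the torsion angle N3-C2-C1-Cl6 comes to -178°; it is about 60° in the first minimum and about -75° in the second minimum.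

A: What stands behind these numbers?

B: OrbMol v2 imitates ωB97M-V in def2-TZVPD.

A: And the other saddle point?

B: Just one of the two ways over the top was followed.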